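Which bonds have to be broken, and which change their order, in `C[C@@H:6]1[CH:2]=[C:7](c2ccccc2F)[CH2:3][N:1]=[N:9]1>>C/[CH:6]=[CH:2]/[C:7](c1ccccc1F)=[CH2:3].[N:1]#[N:9]`? As drawn, from left to right, this step is a retro-Diels-Alder loss of dinitrogen from a 3,6-dihydropyridazine to a diene.

Two bonds break, C6-N9 and C3-N1, and no bond forms between atoms that were unbonded in the reactant. Four further bonds change their order as drawn: C6-C2 rises to a double bond, C7-C3 rises to a double bond, N1-N9 rises to a triple bond, and C2-C7 drops to a single bond.

What is the reactant? It is a single six-membered ring, `C[C@@H:6]1[CH:2]=[C:7](c2ccccc2F)[CH2:3][N:1]=[N:9]1`, and its atoms run in the order C6, C2, C7, C3, N1, N9. The ring holds two double bonds, N1-N9 and C2-C7. C6 and C3 each link one nitrogen to one carbon of the C2-C7 double bond.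

What sits on these atoms? C6 bears a methyl group and a hydrogen, and it is the one stereocentre of the molecule. C2 bears one hydrogen. C7 bears a phenyl ring with a fluorine on the carbon next to the point of attachment. C3 is a methylene carbon with two hydrogens. N1 and N9 bear nothing beyond their ring bonds.

What is new on the right-hand side? The ring has opened into two molecules: dinitrogen, `[N:1]#[N:9]`, made of N1 and N9, and the open-chain diene `[CH2:3]=[C:7](/[CH:2]=[CH:6]/C)c1ccccc1F`. In the diene, C3 is a terminal methylene, C7 keeps its aryl group, and the methyl group on C6 is drawn trans to C7 across the new C6-C2 double bond.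

Geometries from B3LYP-D3(BJ)/def2-SVP; on them electronic energies in the gas phase, barriers from the reactant at its lowest located minimum. This step's barrier is 12.2 kcal/mol at M06-2X/def2-TZVP and 13.3 kcal/mol at ωB97M-V/def2-TZVP: it moves by +1.1 kcal/mol. Over 326 steps of the class, computed alike, that change has a median of +1.1 kcal/mol; its middle eight tenths run from +0.9 kcal/mol to +1.5 kcal/mol: this step lies inside that span. Add the class's median to a barrier at M06-2X/def2-TZVP: in eight of ten or more of these steps the sum lay within 0.4 kcal/mol of the barrier at ωB97M-V/def2-TZVP; on a next step of the class allow for as much. For this step too the sum came within the allowance: 13.3 kcal/mol, 0.0 kcal/mol from its barrier at ωB97M-V/def2-TZVP.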